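`[H]/[O+]=C(/[C-:2]=[O+]\[H])[N:4]([NH-:5])[CH2:7]C`

Two bonds carry this step. C7-C2 forms and C7-N4 breaks, and with them the ethyl group, through its methylene carbon C7, passes from nitrogen to carbon. The labelled reaction is `[H]/[O+]=C(/[C-:2]=[O+]\[H])[N:4]([NH-:5])[CH2:7]C>>[H]/[N:5]=[N:4]/C(O)=[C:2](/O)[CH2:7]C`.

In the reactant `[H]/[O+]=C(/[C-:2]=[O+]\[H])[N:4]([NH-:5])[CH2:7]C`, N4 bears three partners: the ethyl group through C7, the terminal nitrogen N5 with its formal negative charge, and the carbon that carries one of the two protonated oxygen atoms. That carbon is in turn joined to C2, which is drawn as a carbanion beside the second protonated oxygen. C7 and C2 are therefore separated by N4 and one carbon atom. In the product `[H]/[N:5]=[N:4]/C(O)=[C:2](/O)[CH2:7]C`, C2 holds the ethyl group and a hydroxyl group, it is drawn with a double bond to its hydroxyl-bearing neighbour, and all formal charges have gone. N4 has given up C7. The bond N4-N5, drawn single in the reactant, rises to a double bond in the product.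

The saddle point and the minima on both sides of it were optimised at B3LYP-D3(BJ)/def2-SVP, and every other level discussed below is a single point on those geometries. For all that follows, energies are given in electronic energy at B3LYP-D3(BJ)/def2-SVP in the gas phase, unless something else is named, and a barrier is counted from the minimum at the reactant end of the path.

How high is the climb for moving an alkyl group from N4 to C2? The geometry's own level returns a barrier in electronic energy above the minimum at the reactant end of the path at B3LYP-D3(BJ)/def2-SVP in the gas phase that comes to 44.0 kcal/mol. What lies at the far end of the path? There the same treatment has a -55.7 kcal/mol reaction energy in electronic energy between the minima at the two ends of the path at B3LYP-D3(BJ)/def2-SVP in the gas phase.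

What this case can show is limited to one matter: how the number for one saddle point differs among the four levels applied to it. Which level stands closest to the truth is outside its reach.

The natural starting point is the same method with the dispersion term left out. This single point yields a barrier in electronic energy above the minimum at the reactant end of the path at B3LYP/def2-SVP//B3LYP-D3(BJ)/def2-SVP in the gas phase that comes to 44.1 kcal/mol. On the contribution of that term, at B3LYP-D3(BJ)/def2-SVP, in electronic energy, the D3(BJ) dispersion term moves the barrier, counted from the minimum at the reactant end of the path, by 0.2 kcal/mol, which counts as about the same. The corresponding thermochemistry is a -56.3 kcal/mol reaction energy in electronic energy between the minima at the two ends of the path at B3LYP/def2-SVP//B3LYP-D3(BJ)/def2-SVP in the gas phase.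

Two levels remain. For one of them, set against B3LYP-D3(BJ)/def2-SVP, M06-2X/def2-TZVP//B3LYP-D3(BJ)/def2-SVP raises the barrier, counted from the minimum at the reactant end of the path, by 4.7 kcal/mol, both in electronic energy in the gas phase. Its value for the step as a whole is a -57.4 kcal/mol reaction energy in electronic energy between the minima at the two ends of the path at M06-2X/def2-TZVP//B3LYP-D3(BJ)/def2-SVP in the gas phase.

For the other, set against B3LYP-D3(BJ)/def2-SVP, ωB97M-V/def2-TZVP//B3LYP-D3(BJ)/def2-SVP raises the barrier, counted from the minimum at the reactant end of the path, by 3.6 kcal/mol, both in electronic energy in the gas phase. Between the end points it finds a -57.2 kcal/mol reaction energy in electronic energy between the minima at the two ends of the path at ωB97M-V/def2-TZVP//B3LYP-D3(BJ)/def2-SVP in the gas phase.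

What do the four barriers look like side by side? In full, with the saddle point and the minima on both sides kept as optimised at B3LYP-D3(BJ)/def2-SVP, the barrier in electronic energy above the minimum at the reactant end of the path in the gas phase comes to 44.0 kcal/mol at B3LYP-D3(BJ)/def2-SVP, 44.1 kcal/mol at B3LYP/def2-SVP, 48.7 kcal/mol at M06-2X/def2-TZVP and 47.6 kcal/mol at ωB97M-V/def2-TZVP.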